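The groups at the reacting atoms can be read straight off the drawing: `C/[N:7]=[N+:3](\C)[N-:9]C(=O)C(F)(F)F.COC(=O)O[CH:2]=[CH2:4]>>COC(=O)O[C@H:2]1[N:7](C)[N:3](C)[N:9](C(=O)C(F)(F)F)[CH2:4]1`.

The step drawn here, read from left to right, is a 1,3-dipolar cycloaddition of an azimine to an alkene.

The azimine `C/[N:7]=[N+:3](\C)[N-:9]C(=O)C(F)(F)F` is an open chain of three nitrogens. At one end, N7 carries a methyl group and is drawn with a double bond to N3. The middle atom, N3, carries a further methyl group and the formal positive charge. At the other end, N9 carries the formal negative charge and an acyl group: a carbonyl whose carbon bears a trifluoromethyl group. The alkene `COC(=O)O[CH:2]=[CH2:4]` is vinyl methyl carbonate. Its C2 carries one hydrogen and the oxygen of the methyl carbonate group, while C4 is a plain methylene end, and the double bond joins these two carbons.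

The product side holds a single molecule, `COC(=O)O[C@H:2]1[N:7](C)[N:3](C)[N:9](C(=O)C(F)(F)F)[CH2:4]1`, a saturated five-membered ring made up of C2, N7, N3, N9 and C4, with the three nitrogens in a row. Two bonds are new. N7-C2 forms between the methyl-bearing end of the chain and the oxygen-bearing carbon, and N9-C4 forms between the acyl-bearing end and the methylene carbon. N7-N3 drops to a single bond, and C2-C4 drops to a single bond. The formal charges on N3 and N9 are gone from the product. In the ring, C2 has both an oxygen and a nitrogen attached, and it is drawn as a stereocentre.

Reaction energies are differences between the separate, relaxed molecules of the two sides; the geometries come from B3LYP-D3(BJ)/def2-SVP and stay the same at both levels; the comparison is of electronic energies in the gas phase.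

This step's reaction energy reads -51.0 kcal/mol at M06-2X/def2-TZVP and -53.6 kcal/mol at ωB97M-V/def2-TZVP: a shift of -2.6 kcal/mol.

In this class, with 232 steps counted, the shift has a median of -2.1 kcal/mol, eight of ten from -2.6 kcal/mol to -1.2 kcal/mol; among those counted, this step lies at the lower end of that span.

As to a further step of the class, the estimate of the reaction energy at ωB97M-V/def2-TZVP is the value at M06-2X/def2-TZVP less 2.1 kcal/mol, give or take 0.9 kcal/mol (how far that span reaches from its median); that margin is on the change of level alone.

This step by the rule: -51.0 kcal/mol less 2.1 kcal/mol comes to -53.1 kcal/mol, against -53.6 kcal/mol at ωB97M-V/def2-TZVP, a gap of 0.5 kcal/mol, inside the margin.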